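Bonds to make, read straight off `O=S(=O)(c1ccccc1)[CH:5]=[N+:9]=[N-:3].C[C:2]#[CH:6]>>C[C:2]1=[CH:6][N:3]=[N:9][C@@H:5]1S(=O)(=O)c1ccccc1`: C5-C2 and N3-C6. The step drawn here, read from left to right, is a 1,3-dipolar cycloaddition of a diazo compound to an alkyne.

Left side, two molecules. The diazo compound is `[N-:3]=[N+:9]=[CH:5]S(=O)(=O)c1ccccc1`: C5 carries one hydrogen and the phenylsulfonyl group, attached through sulfur, and the two nitrogens hang off C5 in a line, with a formal plus charge on the inner nitrogen N9 and a formal minus charge on the terminal nitrogen N3. The other molecule is propyne, `[CH:6]#[C:2]C`: C2 is the internal alkyne carbon and bears the methyl group, while C6 is the terminal alkyne carbon and bears a hydrogen.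

Right side, one molecule, `C[C:2]1=[CH:6][N:3]=[N:9][C@@H:5]1S(=O)(=O)c1ccccc1`: a five-membered ring running C5, C2, C6, N3, N9, with two neighbouring nitrogens in it. Note the pairing as drawn: the diazo carbon C5 is bonded to the methyl-bearing C2, and the terminal nitrogen N3 to the hydrogen-bearing C6. Those are the two new bonds. Nothing is drawn as breaking outright, and each pair of atoms bonded on the left is still bonded on the right. C5-N9 drops to a single bond. C2-C6, a triple bond on the left, is a double bond on the right. Both formal charges are gone from the nitrogens. C5 is a stereocentre in the product, drawn as one enantiomer.

The class is one in which two molecules become one; each reaction energy is the difference between the separate, relaxed molecules of the two sides: what the product side has, less what the reactant side has; everything here is at B3LYP-D3(BJ)/def2-SVP in the gas phase, the geometries and harmonic frequencies too; each species counts as an ideal gas at 1 atm, 298.15 K. This step has an electronic reaction energy of -57.3 kcal/mol; in free energy it stands at -39.5 kcal/mol: a correction of +17.8 kcal/mol. +14.4 kcal/mol is the entropy term by itself: two freely moving molecules have become one, which trades translation and rotation for vibration; zero-point energy and thermal enthalpy make up the other +3.4 kcal/mol of the correction. Leaving the class aside and counting all 22,021 computed steps in which two molecules become one, none larger than 28 non-hydrogen atoms, +18.1 kcal/mol is the median correction, and from +16.1 kcal/mol to +19.7 kcal/mol lie four in five; for a step whose class is not counted, that gives: electronic reaction energy plus 18.1 kcal/mol, margin 2.0 kcal/mol. That count is mostly of cycloadditions, though, and a whole class of any kind can lie outside its margin, often at about 15 kcal/mol. Among 479 counted steps of this class the median correction is +17.6 kcal/mol; +15.8 kcal/mol to +19.3 kcal/mol holds four in five; the step told here stands inside that range. For a further step of the class: add 17.6 kcal/mol to its electronic reaction energy to obtain the one in free energy; margin 1.8 kcal/mol, that range's farthest reach from its median; it is the correction's spread that the margin measures: how accurate the reaction energy is at this level is another matter. For this step the coarser estimate is -39.2 kcal/mol, the computed value -39.5 kcal/mol: 0.3 kcal/mol away, inside the coarser rule's margin of 2.0 kcal/mol. With the class's median instead, -57.3 kcal/mol plus 17.6 kcal/mol makes -39.7 kcal/mol, 0.2 kcal/mol away from the computed -39.5 kcal/mol, inside the class's margin of 1.8 kcal/mol; the nearer estimate is the class's.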